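`[CH:7]#[N+:1][CH2-:6].N#CC[CH:8]=[CH2:4]>>N#CC[C@H:8]1[CH:7]=[N:1][CH2:6][CH2:4]1`

`[CH:7]#[N+:1][CH2-:6].CC(=O)O[CH:8]=[CH2:4]>>CC(=O)O[C@@H:8]1[CH:7]=[N:1][CH2:6][CH2:4]1`

Read from left to right, both reactions drawn here are of one class: each is a 1,3-dipolar cycloaddition of a nitrile ylide to an alkene.

Both reactions start from the same parent nitrile ylide, a chain of three atoms: C7, a carbon with one hydrogen, at one end; N1 in the middle with the plus charge; and C6, a methylene end, with the minus charge. Each alkene partner has a methylene end, C4, double-bonded to C8. The bond changes are shared by both members: C7-C8 forms, C6-C4 forms, C7-N1 drops from a triple to a double bond, and C8-C4 drops to a single bond. No bond breaks as drawn. The one group that is changed sits on C8. In the cyanomethyl member it is a methylene carrying a cyano group; in the acetoxy member it is an acetate ester joined through its oxygen. Either way, the group sits directly on an atom that takes a new bond. Each product is a five-membered ring with one nitrogen and a carbon-nitrogen double bond. The group stays on C8, now a ring atom bonded to C7.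

A gap is called only where it is larger than 1.0 kcal/mol; electronic energy and the gas phase apply to every barrier here; the two barriers have the same kind of zero: the separated molecules; each structure is the one optimised at B3LYP-D3(BJ)/def2-SVP, whatever the level of its energy.

The cyanomethyl member's barrier stands at 2.4 kcal/mol and the acetoxy member's at 4.8 kcal/mol at B3LYP-D3(BJ)/def2-SVP, a gap of 2.4 kcal/mol with the cyanomethyl member as the lower.

For the cyanomethyl member the barrier at ωB97M-V/def2-TZVP is 5.0 kcal/mol, for the acetoxy member it is 7.2 kcal/mol, a gap of 2.2 kcal/mol with the cyanomethyl member as the lower.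

The cyanomethyl member's barrier moves by +2.6 kcal/mol from B3LYP-D3(BJ)/def2-SVP to ωB97M-V/def2-TZVP, the acetoxy member's by +2.4 kcal/mol; with its sign, as the acetoxy member's barrier less the cyanomethyl member's, the gap reads +2.4 kcal/mol and then +2.2 kcal/mol: a move of 0.2 kcal/mol.

With 84 pairs of 96 reactions of this class counted, the same change of level moves a barrier by 2.8 kcal/mol in the median and a pair's gap by 0.2 kcal/mol, sizes without sign; eight of ten gaps move by 0.5 kcal/mol or less; the order that is called at B3LYP-D3(BJ)/def2-SVP, in 57 pairs, stands at ωB97M-V/def2-TZVP in 56, is turned round in none and is too close to call in 1; this pair is one of those counted.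

As for a further pair of this class, carry the gap over from B3LYP-D3(BJ)/def2-SVP to ωB97M-V/def2-TZVP unchanged and allow 0.5 kcal/mol, which covers eight cases of ten; a barrier by itself moves by 2.8 kcal/mol in the median, at least twice as far as a gap (0.2 kcal/mol); these numbers leave aside how near either level comes to the truth.

This pair's own move of the gap, 0.2 kcal/mol, lies within the 0.5 kcal/mol that covers eight cases of ten; and the order stands: the lower barrier is the cyanomethyl member's at B3LYP-D3(BJ)/def2-SVP and at ωB97M-V/def2-TZVP.

How often such an estimate holds was counted on some computed cases of the class; for further cases it may hold less often.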